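`O=[C:8]=[C:5](Cl)Cl.C[C:9]#[CH:7]`

Two chlorine atoms sit on C5 and a methyl group on C9 in the reaction as drawn, `O=[C:8]=[C:5](Cl)Cl.C[C:9]#[CH:7]>>C[C:9]1=[CH:7][C:5](Cl)(Cl)[C:8]1=O`. The step drawn here, read from left to right, is a [2+2] cycloaddition of a ketene with an alkyne to a cyclobutenone. In the ketene `O=[C:8]=[C:5](Cl)Cl`, C5 is doubly bonded to C8, and C8 is the carbonyl carbon, doubly bonded to oxygen. In the alkyne `[CH:7]#[C:9]C`, a triple bond links C9 to C7, and C7 is the terminal carbon, bearing one hydrogen. Two bonds form: C5-C7 links the dichlorinated ketene carbon to the terminal alkyne carbon, and C8-C9 links the carbonyl carbon to the methyl-bearing alkyne carbon. C5-C8 drops to a single bond, and C9-C7 drops to a double bond. The product `CC1=CC(Cl)(Cl)C1=O` contains a four-membered ring with one carbon-carbon double bond. Every barrier is taken from the separated molecules; the geometries are those optimised in the gas phase, and a solvent model enters by single-point energies on them; every barrier here is an electronic energy at B3LYP-D3(BJ)/def2-SVP. For this step the calculation gives a barrier of 13.5 kcal/mol in the gas phase and of 11.8 kcal/mol in a conductor-like polarizable continuum model of toluene, and the shift is -1.7 kcal/mol. Among the steps counted for the class, 102 in all, a median shift of -0.9 kcal/mol is found, and a span of -1.5 kcal/mol to -0.2 kcal/mol for eight of ten; this step belongs to those counted and lies below that span. Should a further step of the class come up, the estimate of the barrier in the conductor-like model of toluene is the value in the gas phase less 0.9 kcal/mol; the margin that goes with the estimate is 0.7 kcal/mol, the farthest that the span runs from its median; the margin is as wide as the shift scatters in the class and says nothing of a model's accuracy; more than half of the median shift is margin here (0.7 kcal/mol of 0.9 kcal/mol): the direction carries to a further step, the size much less so. Carried out on this step, the rule gives 13.5 kcal/mol less 0.9 kcal/mol, that is 12.6 kcal/mol, and the calculation in the conductor-like model of toluene has 11.8 kcal/mol; the two lie 0.8 kcal/mol apart, outside the margin; without the 0.9 kcal/mol of the rule the gap is 1.7 kcal/mol.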